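`O=[N+]([O-])c1cccc([N:8]=[N+:1]=[N-:9])c1.CN(C)[CH:5]=[CH2:7]`

The azide carries its chain of three nitrogens on an aryl ring, with a nitro group meta to the point of attachment. N8 is the nitrogen bonded to that ring, N1 is the central nitrogen with the formal positive charge, and N9 is the terminal nitrogen with the formal negative charge. The alkene has two different ends: C5 bears the dimethylamino group and a hydrogen, while C7 is a methylene end. The reaction as drawn is `O=[N+]([O-])c1cccc([N:8]=[N+:1]=[N-:9])c1.CN(C)[CH:5]=[CH2:7]>>CN(C)[C@H:5]1[N:8](c2cccc([N+](=O)[O-])c2)[N:1]=[N:9][CH2:7]1`. The step drawn here, read from left to right, is a 1,3-dipolar cycloaddition of an azide to an alkene. Reading the two sides against each other, N8 becomes bonded to C5 and N9 becomes bonded to C7. Two bonds form, so the three nitrogens and the two alkene carbons close a ring of five atoms. The central nitrogen N1 gains no new partner and stays between N8 and N9. In the ring, the aryl group stands on N8 and the dimethylamino group on C5, and these two ring atoms are neighbours. C7 becomes a ring methylene bonded to N9. N8-N1 drops to a single bond, C5-C7 drops to a single bond, and N9-N1 is drawn as a double bond in the ring. The aryl ring, its nitro group and the dimethylamino group appear unchanged on the product side.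

The drawing leaves open how the path runs from one side to the other. The setting, unless another is named: electronic energy, B3LYP-D3(BJ)/def2-SVP, the gas phase, with a barrier measured from the complex of the two partners. By bond order is meant the Wiberg bond order in the IAO basis. The pairs to look at on the path are N8 with C5 and N9 with C7: once 2% of the stretch of the path in which the bonds change lies behind, the electronic energy at B3LYP-D3(BJ)/def2-SVP in the gas phase has come to 4.7 kcal/mol above the complex of the two partners; N8-C5 measures 2.77 Å (bond order 0.04), N9-C7 measures 2.55 Å (0.09). Where does the transition state lie? The transition state is reached at 29% of the stretch of the path in which the bonds change. The climb to it amounts to a 9.0 kcal/mol barrier in electronic energy above the complex of the two partners at B3LYP-D3(BJ)/def2-SVP in the gas phase. Beside that stands a 14.9 kcal/mol barrier in electronic energy above the complex of the two partners at ωB97M-V/def2-TZVP//B3LYP-D3(BJ)/def2-SVP in the gas phase. How far have the forming bonds come at that saddle point? At the transition state the two forming bonds stand, on average, at 31% of their change in bond order; under 40% counts as early and over 60% as late, so it is early; the per cent of the stretch measures something else, the place on the way. Do the two new bonds change together or one after the other? Along the path N9-C7 changes before N8-C5. Bond by bond, N9-C7 reaches half of its change at 30% of the stretch of the path in which the bonds change, and N8-C5 reaches half of its change at 71% of that stretch. The path has a single stage. The bond to look at now is N8-C5: once 76% of the stretch of the path in which the bonds change lies behind, the electronic energy at B3LYP-D3(BJ)/def2-SVP in the gas phase has come to 2.5 kcal/mol below the complex of the two partners; N8-C5 measures 1.97 Å (bond order 0.50), N9-C7 measures 1.50 Å (0.96). From the point at 76% of that stretch the energy has 19.0 kcal/mol yet to fall to the minimum at the product end of the path. The step comes out with a -21.5 kcal/mol reaction energy in electronic energy between the minima at the two ends of the path at B3LYP-D3(BJ)/def2-SVP in the gas phase.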